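Start at the reactant end of the path, before any bond has started to change, with the reaction as drawn: `O=[N+]([O-])c1cccc(/[CH:9]=[CH:2]/[CH2:7][SiH3:8])c1>>O=[N+]([O-])c1cccc([C@H:9]([CH:2]=[CH2:7])[SiH3:8])c1`. As drawn, from left to right, this step is a 1,3-silyl shift of an allylsilane.

On the left stands `O=[N+]([O-])c1cccc(/[CH:9]=[CH:2]/[CH2:7][SiH3:8])c1`, and I read it the way I read any starting material, from the reacting atoms outward. The silicon, Si8, carries three hydrogens and one carbon, C7. C7 is a methylene carbon: it holds two hydrogens besides the silicon, and its remaining bond goes to C2. C2 is an alkene carbon with one hydrogen, double-bonded to C9. C9 has one hydrogen and is attached directly to a benzene ring. That ring carries a nitro group meta to the side chain, and it has no other substituent. The reacting atoms therefore run in a short chain: the silicon, the methylene carbon, then the two alkene carbons, with the nitrophenyl ring at the other end.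

On the right stands `[CH2:7]=[CH:2][C@H:9]([SiH3:8])c1cccc([N+](=O)[O-])c1`. Here the silyl group sits on C9, at the opposite end of the three-carbon unit. C9 carries four different groups: a hydrogen, the silyl group, the nitrophenyl ring and a vinyl group, and it is drawn as a stereocentre with one defined hand. C2 and C7 make up that vinyl group, with C7 as a terminal methylene end.

Now the changes, bond by bond. Si8-C9 forms. Si8-C7 breaks. C7-C2 rises to a double bond. C2-C9 drops to a single bond. So the silicon leaves one end of the allyl unit and arrives at the other, and the double bond shifts by one position along the chain. The ring and its nitro group change no bonds in this step, and the ring stays attached to C9 on both sides of the arrow. Every hydrogen also stays on the atom that carried it at the start, so reactant and product are isomers.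

How far have the two carbon-silicon bonds come at the saddle point?

At B3LYP-D3(BJ)/def2-SVP in the gas phase: electronic energies, counted from the minimum at the reactant end of the path; a bond's progress is the share made of its change in Wiberg bond order between the path's two ends. The step has a barrier of 47.4 kcal/mol and a reaction energy of +6.6 kcal/mol. At the saddle point Si8-C9 measures 2.34 Å (bond order 0.24) and Si8-C7 measures 2.43 Å (bond order 0.21). The 45 steps of its class, computed alike, have a median of 52% for how far the two forming and breaking bonds have come at the saddle point, and eight of ten lie between 50% and 54%; here it is 53% on the mean: this step lies at the upper edge of that span, within a point of its end. Halved at the median of their reaction energies, +4.2 kcal/mol, these steps show a median of 51% at the saddle points of the less uphill half and of 53% in the other half: in this class the bonds have come less far at the saddle points of the less uphill steps; this step is of the more uphill half. Taken class by class, 116 classes computed alike: the classes' saddle points lie at a median of 27% in the third with the most downhill median reaction energies (-107.7 kcal/mol to -31.9 kcal/mol), 40% in the middle third, 51% in the third at the uphill end (-6.0 kcal/mol to +37.8 kcal/mol); this step's class, at +4.2 kcal/mol, belongs to the last third; for related steps textbooks know this direction, the more downhill the earlier the saddle point, as the Hammond postulate. In 0 of every 100 steps of this step's class the bond that stands in Si8-C9's place is further along at the saddle point than the one in Si8-C7's, in 100 the other way round; in 0 the two are level or no call can be made; in this step Si8-C7 is the further along. On a next step of this step's class allow for 2 points to either side of the class's median: eight of ten or more of its steps lie within that; less far the less uphill that next step is.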